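A: How high is the barrier to opening this ring, and how far does the number differ from one level of theory to another?

B: Start with the drawing: `CCC[C:1]1=[CH:6][C:2](=O)[C@H:8]1OC>>CCC/[C:1]([CH:6]=[C:2]=O)=[CH:8]/OC`. On the left stands a four-membered ring of C1, C6, C2 and C8. C1 carries the propyl chain and C6 carries one hydrogen. C2 is the carbonyl carbon, and C8 carries the methoxy group and one hydrogen. The ring bond between the carbonyl carbon and the methoxy-bearing carbon, C2-C8, breaks. C1-C8 rises to a double bond, C6-C1 drops to a single bond, and C2-C6 rises to a double bond. On the right, C2 stands between C6 and the oxygen, with a double bond to each. As drawn, from left to right, this step is an electrocyclic ring opening of a cyclobutenone to a vinylketene.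

The saddle point and the minima on both sides were optimised at B3LYP-D3(BJ)/def2-SVP, and every other level is a single point on those geometries. That leaves two questions. What does each level give for the barrier and for the reaction energy? And how far does each single point stand from the geometry's own level?

For the energies, unless the sentence names something else, read every energy as electronic energy at B3LYP-D3(BJ)/def2-SVP in the gas phase and every barrier as measured from the reactant at its lowest located minimum. The geometry's own level gives a barrier that comes to 36.4 kcal/mol above the reactant at its lowest located minimum, in electronic energy at B3LYP-D3(BJ)/def2-SVP in the gas phase. The first single point gives a barrier that comes to 37.6 kcal/mol above the reactant at its lowest located minimum, in electronic energy at B3LYP/def2-SVP//B3LYP-D3(BJ)/def2-SVP in the gas phase. The second brings a barrier that comes to 37.7 kcal/mol above the reactant at its lowest located minimum, in electronic energy at M06-2X/def2-TZVP//B3LYP-D3(BJ)/def2-SVP in the gas phase. The third brings a barrier that comes to 40.9 kcal/mol above the reactant at its lowest located minimum, in electronic energy at ωB97X-D/def2-SVP//B3LYP-D3(BJ)/def2-SVP in the gas phase.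

Now the reaction energies, in the same order. The ring opening has a reaction energy of -5.8 kcal/mol between the reactant and the product, each at its lowest located minimum, in electronic energy at B3LYP-D3(BJ)/def2-SVP in the gas phase. The first single point gives a reaction energy of -5.0 kcal/mol between the reactant and the product, each at its lowest located minimum, in electronic energy at B3LYP/def2-SVP//B3LYP-D3(BJ)/def2-SVP in the gas phase. The second brings a reaction energy of -5.5 kcal/mol between the reactant and the product, each at its lowest located minimum, in electronic energy at M06-2X/def2-TZVP//B3LYP-D3(BJ)/def2-SVP in the gas phase. The third brings a reaction energy of -1.6 kcal/mol between the reactant and the product, each at its lowest located minimum, in electronic energy at ωB97X-D/def2-SVP//B3LYP-D3(BJ)/def2-SVP in the gas phase.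

That leaves the second question, taken barrier by barrier. For the first single point, with B3LYP-D3(BJ)/def2-SVP as the reference, B3LYP/def2-SVP//B3LYP-D3(BJ)/def2-SVP gives a barrier, counted from the reactant at its lowest located minimum, that is 1.2 kcal/mol higher, in electronic energy in the gas phase. For the second, with B3LYP-D3(BJ)/def2-SVP as the reference, M06-2X/def2-TZVP//B3LYP-D3(BJ)/def2-SVP gives a barrier, counted from the reactant at its lowest located minimum, that is 1.3 kcal/mol higher, in electronic energy in the gas phase. For the third, with B3LYP-D3(BJ)/def2-SVP as the reference, ωB97X-D/def2-SVP//B3LYP-D3(BJ)/def2-SVP gives a barrier, counted from the reactant at its lowest located minimum, that is 4.5 kcal/mol higher, in electronic energy in the gas phase.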